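Notes to self on a proton shift inside an aziridine. The starting molecule is `CC[C@H]1CN1C`, with labels `CC[C@H:4]1C[N:5]1C`. It holds a three-membered ring built from one nitrogen and two carbons. N5 carries a methyl group. C4 carries an ethyl group and the hydrogen H4. C4 and N5 are direct neighbours in that ring.

The product is `CC[C-]1C[NH+]1C`, with labels `CC[C-:4]1C[NH+:5]1C`. Reading the two drawings side by side: H4 has left C4 and now sits on N5. The bond C4-H4 breaks, and the bond N5-H4 forms. Nothing else in the skeleton is redrawn; the ring, the ethyl group and the methyl group stay where they were. The formal charges do change. C4 is drawn with a negative charge, N5 with a positive one, so the product holds both charges on adjacent ring atoms while the molecule stays neutral overall.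

What does the path look like at its top? H4 moves between two atoms that are already bonded, so the reacting atoms C4, H4 and N5 close a ring of three atoms at the transition state.

Before I write down an energy, the convention: barriers are counted from the minimum at the reactant end of the path; unless something else is named they are given in electronic energy, in the gas phase, at ωB97M-V/def2-TZVP//B3LYP-D3(BJ)/def2-SVP. How high is the climb for this hydrogen shift? For this reaction itself the calculation finds a barrier of 75.9 kcal/mol in electronic energy above the minimum at the reactant end of the path at ωB97M-V/def2-TZVP//B3LYP-D3(BJ)/def2-SVP in the gas phase. Where does the charge-separated product end up? The same path has a reaction energy of 50.0 kcal/mol in electronic energy between the minima at the two ends of the path at ωB97M-V/def2-TZVP//B3LYP-D3(BJ)/def2-SVP in the gas phase. On the position of the saddle point along the path, the transition state is central.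

Now the question I want to be able to answer later: what number was available before this case was touched? That needs a class.

The class is defined by the bonds that form and break (N5-H4 forms, and C4-H4 breaks), by one reactant molecule and by the data set of Grambow, Pattanaik and Green, computed anew at B3LYP-D3(BJ)/def2-SVP; nothing else is shared by rule. The numbers of the class are counted over 52 of the reactions of this class from the data set of Grambow, Pattanaik and Green that we have computed anew, drawn by lot, each with a path of our own that joins its two ends.

The anchor is a median barrier of the class of 75.6 kcal/mol in electronic energy above the minimum at the reactant end of the path. Toward the bottom of the spread sits a 10th-percentile barrier of the class of 66.1 kcal/mol.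

How does the card do for this aziridine? Here the class card's estimate of 75.5 kcal/mol for the barrier in electronic energy above the minimum at the reactant end of the path at ωB97M-V/def2-TZVP//B3LYP-D3(BJ)/def2-SVP in the gas phase, made without this reaction, came out 0.4 kcal/mol too low. How good is the card over its own set? The test by leaving out yields a mean absolute error of 7.1 kcal/mol for the card's own estimate of the barrier in electronic energy (the median of the other members), each member left out in turn. As a count, for 25% of the members the left-out estimate lies within two kcal/mol of the calculated barrier.

Lengths to finish. What range do the saddle points of the class cover? For the breaking bond there is a 10th-percentile C4-H4 length of 1.35 Å at the transition states of the class and a 90th-percentile C4-H4 length of 1.60 Å. For the forming bond I have a 10th-percentile N5-H4 length of 1.14 Å.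

For the forming bond of this reaction, the class card's estimate of 1.18 Å for N5-H4 at the transition state, made without this reaction, came out 0.03 Å too short. For the breaking bond, the class card's estimate of 1.39 Å for C4-H4 at the transition state, made without this reaction, came out 0.03 Å too long. The optimised saddle point of this reaction has lengths of 1.21 Å for N5-H4 and 1.36 Å for C4-H4 at the transition state.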